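Groups on and next to the reacting atoms come straight off the drawing: `FC(F)(F)[C:5]([CH:6]=[C:9]=[O:7])=[O:8].Fc1ccc([C:3]#[CH:4])cc1>>Fc1ccc(-[c:3]2[c:9](=[O:7])[cH:6][c:5](C(F)(F)F)[o:8][cH:4]2)cc1`. As drawn, from left to right, this step is a [4+2] cycloaddition of an alpha-oxoketene with an alkyne to a 4H-pyran-4-one.

On the left stands `FC(F)(F)[C:5]([CH:6]=[C:9]=[O:7])=[O:8]`. C5 is a ketone carbon, double-bonded to O8 and carrying the trifluoromethyl group. Its other neighbour is C6, which bears one hydrogen and is double-bonded to the ketene carbon C9, and C9 in turn is double-bonded to O7. The reacting ends of this molecule are O8 and C9, with C5 and C6 lying between them in the chain.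

Its partner is `Fc1ccc([C:3]#[CH:4])cc1`, a terminal alkyne. C3 carries a para-fluorophenyl group, and C4 carries one hydrogen.

On the right stands a single molecule, `Fc1ccc(-[c:3]2[c:9](=[O:7])[cH:6][c:5](C(F)(F)F)[o:8][cH:4]2)cc1`. Its six-membered ring holds five carbons and one oxygen, in the order C3, C9, C6, C5, O8, C4. O7 is a carbonyl oxygen outside the ring on C9. The para-fluorophenyl group on C3 therefore stands next to that carbonyl carbon, and the trifluoromethyl group on C5 stands next to the ring oxygen.

Two bonds are new on the product side. O8-C4 forms between the ketone oxygen and the hydrogen-bearing alkyne carbon, and C9-C3 forms between the ketene carbon and the aryl-bearing alkyne carbon. No pair of atoms joined on the left comes apart on the right. What is gone is drawn bond order: O8-C5 drops to a single bond, and C6-C9 drops to a single bond. C5-C6 rises to a double bond. C3-C4, a triple bond on the left, is a ring double bond on the right.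

Each reaction energy is taken between the separate, relaxed molecules of the two sides; the geometries come from B3LYP-D3(BJ)/def2-SVP and stay the same at both levels; the energies are electronic, in the gas phase. This step's reaction energy is -61.2 kcal/mol at B3LYP-D3(BJ)/def2-SVP and -54.8 kcal/mol at ωB97M-V/def2-TZVP: the reaction energy shifts by +6.4 kcal/mol. For this class (277 counted steps), the median shift is +6.0 kcal/mol, with eight of ten between +4.5 kcal/mol and +7.2 kcal/mol; this step is among those counted and lies inside that span. Given a further step of the class, the class's rule gives its reaction energy at ωB97M-V/def2-TZVP as the one at B3LYP-D3(BJ)/def2-SVP plus 6.0 kcal/mol; the margin is 1.5 kcal/mol, that span's farthest reach from its median; it is the shift's spread that the margin measures: how near either level comes to the true value is another matter. This step by the rule: -61.2 kcal/mol plus 6.0 kcal/mol comes to -55.2 kcal/mol, against -54.8 kcal/mol at ωB97M-V/def2-TZVP, 0.4 kcal/mol away, inside the margin.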